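Which groups sit on or next to the reacting atoms? In the reactant, `COC(OC)/[C:4](=[N:5]\C)[O:1][c:7]1ccccc1`, O1 carries a phenyl group through its ring carbon C7, N5 carries a methyl group, and C4, the carbon between O1 and N5, carries a dimethoxymethyl group. The product is `COC(OC)[C:4]([N:5](C)[c:7]1ccccc1)=[O:1]`.

As drawn, from left to right, this step is a Chapman rearrangement.

What is each molecule? The reactant is an imidate: C4 is double-bonded to N5 and single-bonded to O1. O1 has two carbon neighbours, C4 and C7, and N5 has two as well, C4 and the methyl carbon. The product is an amide: C4 is double-bonded to O1 and single-bonded to N5. O1 now has C4 as its sole neighbour, while N5 has three carbon neighbours: C4, C7 and the methyl carbon.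

What else is attached near the reacting atoms? The phenyl ring has no substituent other than its bond at C7. The dimethoxymethyl carbon bears two methoxy groups and one hydrogen, and its bond to C4 links it to the reacting centre on both sides of the step.

Which bonds are new, and which are gone? On the product side the C7-N5 bond is new, and the C7-O1 bond is gone: C7 passes from O1 to N5.

What happens between the two heteroatoms and C4? O1-C4 rises to a double bond, and C4-N5 drops to a single bond.

The comparison is of electronic energies in the gas phase; reaction energies are differences between the reactant and the product, each at its lowest located minimum; both levels are run on one set of geometries, from B3LYP-D3(BJ)/def2-SVP. The reaction energy of this step is -18.3 kcal/mol at M06-2X/def2-TZVP, -19.7 kcal/mol at ωB97M-V/def2-TZVP: the reaction energy shifts by -1.4 kcal/mol. Among the 151 steps counted for this class, the shift has a median of -1.2 kcal/mol, eight of ten from -1.7 kcal/mol to -0.7 kcal/mol; this step, one of those counted, lies inside that span. As to a further step of the class, the estimate of the reaction energy at ωB97M-V/def2-TZVP is the value at M06-2X/def2-TZVP less 1.2 kcal/mol; the margin is 0.5 kcal/mol, as far as that span reaches from the median; such a margin covers the move from one level to the other and says nothing of the error left at the second. For this step the rule yields -18.3 kcal/mol less 1.2 kcal/mol, that is -19.5 kcal/mol; the calculation at ωB97M-V/def2-TZVP has -19.7 kcal/mol, a gap of 0.2 kcal/mol, inside the margin.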